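`CN(C)[C@H]1[C@H](C=O)[C@@:8]2(C)[N:3]=[N:7][C@@H:4]1[N:2]=[N:6]2`

A: Start with the bridgeheads. C8 carries a methyl group and is bonded to the ring carbon that bears the formyl group. C4 carries a hydrogen and is bonded to the ring carbon that bears the dimethylamino group.

B: And what joins C8 to C4?

A: Three bridges: N3 and N7 in one, N2 and N6 in another, and the pair of substituted ring carbons. Each nitrogen pair is doubly bonded. Here is the step as drawn: `CN(C)[C@H]1[C@H](C=O)[C@@:8]2(C)[N:3]=[N:7][C@@H:4]1[N:2]=[N:6]2>>CN(C)[C@H]1[C@H](C=O)[C:8](C)=[N:3][N:7]=[CH:4]1.[N:2]#[N:6]`.

B: What class of step is it?

A: As drawn, from left to right, this step is a retro-Diels-Alder loss of dinitrogen from the bicyclic adduct of an azine and an alkene.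

B: Which bonds change?

A: C8-N6 and N2-C4 break, and N2 and N6 leave as dinitrogen. C8-N3 and C4-N7 rise to double bonds, and N7-N3 drops to a single bond.

B: What would one expect from those structures alone?

A: The forecaster reasoned that both carbon-nitrogen bonds would lengthen through a single transition state, with no discrete intermediate. The forecaster expected the forming triple bond and the forming azine conjugation to stabilize that transition state and to lower the barrier.

B: And its position on the path?

A: The forecaster argued that a product so much lower in energy should keep the transition state from lying late. It pictured both bonds partly stretched at a central saddle point.

B: Would the two bonds differ?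

A: The forecaster expected C8-N6 to stretch ahead of N2-C4, since radical or cationic character would develop at the tertiary centre C8.

B: Now the calculation. What do we look at along the path?

A: The carbons C8 and C4 and their bonds to N6 and N2. Here the level is B3LYP-D3(BJ)/def2-SVP in the gas phase, energies are told in electronic energy and a barrier is measured from the minimum at the reactant end of the path, save where something else is named. The bond orders are of Wiberg's kind, in the IAO basis. For C8-N6 and N2-C4, once 26% of the stretch of the path in which the bonds change lies behind, the electronic energy at B3LYP-D3(BJ)/def2-SVP in the gas phase has come to 9.8 kcal/mol above the minimum at the reactant end of the path; C8-N6 measures 1.82 Å (bond order 0.58), N2-C4 measures 1.74 Å (0.65).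

B: Where does the transition state lie?

A: The transition state is reached at 30% of the stretch of the path in which the bonds change. The blind forecast that the transition state would be central holds: early or late is judged here by the bond orders: on average the two breaking bonds have come 43% of their way at the transition state (early under 40%, late over 60%), which makes it central; the place on the way, in per cent of the stretch, is a second measure.

B: How high does it stand?

A: The calculation gives a 13.0 kcal/mol barrier in electronic energy above the minimum at the reactant end of the path at ωB97M-V/def2-TZVP//B3LYP-D3(BJ)/def2-SVP in the gas phase. The path itself has a 10.0 kcal/mol barrier in electronic energy above the minimum at the reactant end of the path at B3LYP-D3(BJ)/def2-SVP in the gas phase. The blind forecast of 27.0 kcal/mol for the barrier in electronic energy above the minimum at the reactant end of the path at B3LYP-D3(BJ)/def2-SVP in the gas phase came out 17.0 kcal/mol too high. As for the sequence, the blind forecast that C8-N6 would change before N2-C4 along the path has the numbers leaning in its favour: they put C8-N6 ahead, though not by enough on every measure for a firm call.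

B: What do C8-N6 and N2-C4 look like further on?

A: Once 51% of the stretch of the path in which the bonds change lies behind, the electronic energy at B3LYP-D3(BJ)/def2-SVP in the gas phase has come to 2.9 kcal/mol above the minimum at the reactant end of the path; C8-N6 measures 2.08 Å (bond order 0.24), N2-C4 measures 2.00 Å (0.28). From the point at 51% of that stretch the energy has 38.4 kcal/mol yet to fall to the minimum at the product end of the path. The step carries a reaction energy that comes to -35.5 kcal/mol in electronic energy between the minima at the two ends of the path at B3LYP-D3(BJ)/def2-SVP in the gas phase.

B: And the shape of the path?

A: The blind forecast that the path would run in one stage holds: the path has a single stage.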